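In `c1cccc([C@H]2[N:5](C)[C@@H](c3ccccc3)[C@@H]3/C([C@H]2CCC3)=N/OC)c1.C[CH2:4][Br:2]>>CO/N=C1\[C@H]2CCC[C@@H]1[C@H](c1ccccc1)[N@+:5](C)([CH2:4]C)[C@@H]2c1ccccc1.[Br-:2]`, N5 of the substrate carries a methyl group and two ring carbons, each of which bears a phenyl group, and C4 of the bromoethane carries a methyl group and Br2. The substrate is bicyclic: two six-membered rings share both bridgehead carbons and the carbon that carries the methoxyimino group. In the product N5 bears four carbon substituents and a formal positive charge, and bromide stands apart as an anion. The N5-C4 bond forms and the C4-Br2 bond breaks. The drawing shows an SN2 attack on an alkyl halide by a tertiary amine. How high is the saddle point between these two sides? Does one number describe it, or does the answer depend on the kind of energy and on the zero of the count? Throughout, energies are gas-phase electronic energy, counted from the separate molecules, if nothing else is said. The coordinates and energies stem from OrbMol v2, a neural network potential. The saddle point of this step has a barrier that comes to 38.1 kcal/mol above the separated molecules, in electronic energy. The next kind of energy on offer is free energy, with low modes treated after Grimme: each vibration's entropy lies between that of a harmonic oscillator and that of a free rotor, the softer the vibration, the closer to the rotor, while zero-point energy and enthalpy stay harmonic. In free energy (298 K and 1 atm, Grimme's treatment of low modes), the barrier counted from the separate molecules lies 15.6 kcal/mol above its value in electronic energy. The step then has a barrier that comes to 53.7 kcal/mol above the separated molecules, in free energy. What number does the same saddle point give when the two reactants are taken as one associated pair? The answer is a barrier that comes to 43.8 kcal/mol above the complex of both partners, in electronic energy. Put as a gap between the two zeros, the electronic barrier is 5.7 kcal/mol higher from the two partners' complex than from the isolated molecules. Beside it stands a barrier that comes to 46.6 kcal/mol above the partners' complex, in free energy. The path began from a single initial conformer. The potential approximates ωB97M-V in def2-TZVPD.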